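`C[C:6]#[N+:1][CH2-:4].C[C:2]#[C:7]C(F)(F)F`

When the group on C7 of a triple bond differs across five members of one reaction, which other quantity changes along with the barrier?

Start with what the five members share. Each is the same ring closure between two molecules, drawn here for the trifluoromethyl member: `C[C:6]#[N+:1][CH2-:4].C[C:2]#[C:7]C(F)(F)F>>C[C:6]1=[N:1][CH2:4][C:2](C)=[C:7]1C(F)(F)F`. One partner is the same in all five, `[CH2-:4][N+:1]#[C:6]C`: a chain of C4, N1 and C6, with a formal negative charge on the methylene carbon C4, a formal positive charge on N1, and at the other end C6, which bears a methyl group and a triple bond to nitrogen. The other partner has a carbon-carbon triple bond between C2 and C7, and C2 carries a methyl group in every member. Two bonds form, C6-C7 and C4-C2, and none is drawn as breaking. Each end of the chain meets one end of the triple bond, so a ring closes. The product, `C[C:6]1=[N:1][CH2:4][C:2](C)=[C:7]1C(F)(F)F`, holds a ring of five atoms: four carbons and one nitrogen. C7-C2 and N1-C6 are drawn triple in the reactants and double in the product.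

What differs from member to member? Only the group on C7, the carbon that becomes bonded to C6. That group sits directly on a reacting atom, and the methyl group on C2 is the same throughout. As drawn, the five partners can be grouped by the atom attached to C7. In `C[C:2]#[C:7]OC`, the methoxy member, that atom is oxygen, and the other four attach through carbon. Among those four, `C[C:2]#[C:7]CC`, the ethyl member, and `C[C:2]#[C:7]COC`, the methoxymethyl member, both place a methylene carbon on C7, and in the methoxymethyl member that methylene carries an oxygen. Oxygen therefore stands one bond from C7 in the methoxy member and two bonds from it in the methoxymethyl member. `C[C:2]#[C:7]c1ccccc1`, the phenyl member, places a carbon of a benzene ring on C7. `CC#CC(F)(F)F`, the trifluoromethyl member, places there a carbon bearing three fluorine atoms.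

How high is the climb for each of them? Unless something else is named, an energy here is an electronic energy at ωB97M-V/def2-TZVP on geometries from B3LYP-D3(BJ)/def2-SVP in the gas phase and a barrier is counted from the separated molecules. The calculation ranks the members in rising order of the barrier in electronic energy above the separated molecules at ωB97M-V/def2-TZVP//B3LYP-D3(BJ)/def2-SVP in the gas phase: the trifluoromethyl member, 3.3 kcal/mol; the methoxymethyl member, 8.0 kcal/mol; the methoxy member, 9.4 kcal/mol, and the phenyl member, 9.5 kcal/mol, about the same; the ethyl member, 11.5 kcal/mol. The five cover a range of 8.2 kcal/mol between the lowest and the highest value of the barrier in electronic energy above the separated molecules at ωB97M-V/def2-TZVP//B3LYP-D3(BJ)/def2-SVP in the gas phase in the series.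

The first quantity to set beside these barriers lies between the two ends of the reaction: the energy of the product relative to the two starting molecules. Each member turns two triple bonds into double bonds and adds two new bonds, and each varied group ends on a ring carbon. What is the reaction energy of each member? In rising order of the reaction energy in electronic energy between the separate, relaxed molecules of the two sides at ωB97M-V/def2-TZVP//B3LYP-D3(BJ)/def2-SVP in the gas phase: the methoxy member, -103.3 kcal/mol; the trifluoromethyl member, -100.6 kcal/mol; the methoxymethyl member, -97.0 kcal/mol; the phenyl member, -94.8 kcal/mol, and the ethyl member, -94.7 kcal/mol, about the same. Does the reaction energy go along with the barrier here? Among the five members, in six of the eight pairs that differ in both, the lower barrier in electronic energy above the separated molecules at ωB97M-V/def2-TZVP//B3LYP-D3(BJ)/def2-SVP in the gas phase goes with the lower reaction energy between the separate, relaxed molecules of the two sides, in the other two with the higher; in one further pair the barrier differs though the reaction energy does not.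

Now the two new bonds at the saddle point. For this part and the last, by bond order is meant the Wiberg bond order in the IAO basis, by charge the IAO charge, at B3LYP-D3(BJ)/def2-SVP. The transition state is early in all five members. C6 and C4 are the two ends of one chain, and C7 and C2 the two ends of one triple bond. The two new bonds therefore make a pair to read side by side. How do they stand within each member? Take the two members with a methylene carbon on C7. C6-C7 at the transition state of the ethyl member, 2.44 Å, is shorter than C4-C2, 2.51 Å, and C4-C2 and C6-C7 are about equally far along at the transition state of the ethyl member. C4-C2 at the transition state of the methoxymethyl member, 2.54 Å, is longer than C6-C7, 2.43 Å, and at the transition state of the methoxymethyl member, C4-C2 and C6-C7 are about equally far along. With three fluorine atoms on the carbon attached to C7, C6-C7 at the transition state of the trifluoromethyl member, 2.43 Å, is shorter than C4-C2, 2.64 Å, and at the transition state of the trifluoromethyl member, C4-C2 and C6-C7 are about equally far along. With a benzene ring on C7, C6-C7 at the transition state of the phenyl member, 2.47 Å, and C4-C2, 2.47 Å, are about the same. With oxygen attached directly to C7, C4-C2 at the transition state of the methoxy member, 2.81 Å, is longer than C6-C7, 2.30 Å. Does the C4-C2 distance at the transition state go along with the barrier? Among the five members, in five of the eight pairs that differ in both, the lower barrier in electronic energy above the separated molecules at ωB97M-V/def2-TZVP//B3LYP-D3(BJ)/def2-SVP in the gas phase goes with the longer C4-C2 distance at the transition state, in the other three with the shorter: the two do not go one way together; in one further pair the barrier differs though that distance does not.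

The remaining quantity is the charge on C7, the atom that bears the varied group. The optimised structures carry a charge of -0.16 e on C7 at the transition state of the trifluoromethyl member, a charge of -0.11 e on C7 at the transition state of the methoxymethyl member and a charge of -0.09 e on C7 at the transition state of the phenyl member. The calculation also has a charge of -0.08 e on C7 at the transition state of the ethyl member and a charge of 0.09 e on C7 at the transition state of the methoxy member. Does the charge on C7 at the transition state go along with the barrier? Among the five members, in six of the seven pairs that differ in both, the lower barrier in electronic energy above the separated molecules at ωB97M-V/def2-TZVP//B3LYP-D3(BJ)/def2-SVP in the gas phase goes with the more negative charge on C7 at the transition state, in the other one with the more positive; in two further pairs the barrier differs though that charge does not.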